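`CC(=O)OC[C:3]1=[C:2](C(F)(F)F)[C@H:4]2CC[C@@H:9]1[C:1]2=[O:7]`

C4-C1 and C9-C1 are the two bonds to break in `CC(=O)OC[C:3]1=[C:2](C(F)(F)F)[C@H:4]2CC[C@@H:9]1[C:1]2=[O:7]>>CC(=O)OC[C:3]1=[CH:9]CC[CH:4]=[C:2]1C(F)(F)F.[C-:1]#[O+:7]`. As drawn, from left to right, this step is a cheletropic loss of carbon monoxide from a cyclic ketone to a diene. No new connection between two atoms appears anywhere in this step; everything else on the bond account is a change of order between atoms already joined.

Note to self on the reactant: it is a bridged bicyclic ketone. C4 and C9 are the bridgeheads, each carrying one hydrogen. Three bridges join them: the carbonyl carbon C1 alone, a pair of methylene carbons, and the alkene pair C2 and C3. The two-carbon bridges make up a six-membered ring, and C1 with either of them makes a five-membered ring. C2 is bonded to C4 and bears the trifluoromethyl group. C3 is bonded to C9 and bears a methylene carrying the oxygen of an acetate ester. So the two alkene carbons are substituted differently, and the two bridgeheads are different too. C1 bears no substituent beyond O7 and the two bridgeheads.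

Now the changes. C4-C1 and C9-C1 break, so C1 and O7 end up as a separate molecule. C1-O7 is a double bond in the ketone and a triple bond in carbon monoxide as drawn, with a formal minus on C1 and a formal plus on O7. C2-C3 drops to a single bond. C4-C2 rises to a double bond, and C3-C9 rises to a double bond.

What is new in the organic product: the bridges are gone, and the six-membered ring remains alone, now holding two double bonds linked through C2-C3. The product has no stereocentre.

In this class one molecule passes through the saddle point; level, geometries and harmonic frequencies: B3LYP-D3(BJ)/def2-SVP; an ideal gas, 298.15 K, 1 atm; barriers count from the reactant at its lowest located minimum. Added here are the changes in zero-point energy and thermal enthalpy and the entropy term, which is minus the temperature times the change in entropy. 34.8 kcal/mol in electronic energy, 31.2 kcal/mol in free energy: a correction of -3.6 kcal/mol. One molecule keeps its translation and nearly all its rotation: the entropy term alone comes to -1.5 kcal/mol. Over 383 counted reactions of the class: a median of -3.0 kcal/mol, -3.6 kcal/mol to -2.4 kcal/mol for four in five; here it lies at the lower end of that range. Taking 3.0 kcal/mol off the electronic barrier of each of these reactions gave the one in free energy to within 0.6 kcal/mol in at least four cases in five: the margin to keep. 34.8 kcal/mol less 3.0 kcal/mol leaves 31.8 kcal/mol; computed: 31.2 kcal/mol; the gap, 0.6 kcal/mol, lies inside the margin.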